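What would somebody think on seeing `O=C1CNC1` next to `C=C`, with `O=C1CCCNC1` as the product? The forecaster thought of an insertion. The forecaster pictured the alkene entering a carbon-carbon single bond of the small ring with all three bond changes running as one event.

What do the drawn structures themselves say? The labelled reaction is `O=[C:8]1CN[CH2:2]1.[CH2:3]=[CH2:5]>>O=[C:8]1CN[CH2:2][CH2:3][CH2:5]1`. C2-C8 is a ring bond of the four-membered reactant and it breaks. C2-C3 forms at one methylene end of the alkene, and C5-C8 forms at the other, at the carbonyl carbon. The four-membered ring of the reactant becomes a six-membered ring in the product, and the four reacting atoms make a ring of four at the saddle point.

How high did the forecaster expect the barrier to be? The forecaster reasoned that a single bond and a double bond reacting on the same face would have no favourable orbital phasing. It reasoned that a full carbon-carbon single bond would be expensive to stretch. The forecaster argued that the unsubstituted alkene would bring nothing to help. Against this, the forecaster held that opening the small ring should give something back. It thought the nitrogen next to C2 could push electron density toward that carbon, and it thought the carbonyl oxygen could take up charge at C8. The barrier was expected to stay below the cost of simply pulling the ring bond apart.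

What geometry was expected? The forecaster judged that the breaking ring bond should be stretched and that the new bond to the carbonyl carbon should be about as long. The forecaster concluded that such a saddle point would be central.

What does the calculation give for the geometry? The saddle point shows C2-C3 at 2.36 Å and C5-C8 at 1.83 Å and C2-C8 at 1.96 Å at the transition state. Of the two new bonds, C5-C8 at the transition state, 1.83 Å, is shorter than C2-C3, 2.36 Å.

How far has each bond changed? For what follows, charges are IAO charges and bond orders are Wiberg bond orders in the IAO basis, at B3LYP-D3(BJ)/def2-SVP on the data set's geometries. On the two new bonds: C2-C3 stands at 23% of its change in bond order at the transition state, and C5-C8 stands at 54% of its change in bond order. For the ring bond, C2-C8 stands at 49% of its change in bond order. Over all of them, on average the three forming and breaking bonds stand at 42% of their change in bond order. The alkene bond appears as C5-C3 with a bond order of 1.32.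

Where does the charge sit? The calculation places 0.36 e on C8 and -0.31 e on C5. At the other corner pair it places -0.26 e on C2 and -0.13 e on C3.

Now the energies, with their convention: the level is B3LYP-D3/TZVP in the gas phase and the energies are given in electronic energy, unless something else is named; a barrier is counted from the separate reactants, each as the data set optimised it on its own. The energies are the RGD1 data set's own, at B3LYP-D3/TZVP; the set assigned the saddle point to this reaction with a trained classifier and reports no path followed from it at a DFT level; bond orders and charges are ours, at B3LYP-D3(BJ)/def2-SVP on the data set's geometries. The calculation gives a barrier of 55.4 kcal/mol in electronic energy at B3LYP-D3/TZVP in the gas phase (above the separate reactants, each as the data set optimised it on its own). For the step as a whole it gives a reaction energy of -46.5 kcal/mol in electronic energy at B3LYP-D3/TZVP in the gas phase (between the molecules of the two sides, each as the data set optimised it on its own). The way back has a 101.9 kcal/mol reverse barrier in electronic energy at B3LYP-D3/TZVP in the gas phase (above the product as the data set optimised it on its own).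

What became of each guess? On the barrier: the blind forecast of 62.0 kcal/mol for the barrier in electronic energy at B3LYP-D3/TZVP in the gas phase (above the separate reactants, each as the data set optimised it on its own) came out 6.6 kcal/mol too high. On the new bond at the carbonyl carbon: the blind forecast of 2.20 Å for C5-C8 at the transition state came out 0.37 Å too long. On the ring bond: the forecast of 2.15 Å for C2-C8 came out 0.19 Å too long. On the character of the saddle point: the blind forecast that the transition state would be central holds: this is a central transition state.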